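Trifluoromethyl member: `FC(F)[C:7]#[N+:3][S-:9].FC(F)(F)[N:2]=[CH2:8]>>FC(F)[C:7]1=[N:3][S:9][CH2:8][N:2]1C(F)(F)F`

Cyanomethyl member: `FC(F)[C:7]#[N+:3][S-:9].N#CC[N:2]=[CH2:8]>>N#CC[N:2]1[C:7](C(F)F)=[N:3][S:9][CH2:8]1`

Taken from left to right as drawn, each of the two reactions is a 1,3-dipolar cycloaddition of a nitrile sulfide to an imine.

Same in both reactions: the left-hand side holds the one nitrile sulfide, `FC(F)[C:7]#[N+:3][S-:9]`, with C7 triply bonded to N3 and N3 bonded to S9, a formal plus charge on N3, a formal minus charge on S9, and a difluoromethyl group on C7. Its partner on the left is an imine, with N2 double-bonded to C8 and C8 a bare methylene end. The right-hand side of each member is one five-membered ring with no formal charges. Going round it: C7, N3, S9, C8, N2, and back to C7. Two bonds are new on the right, C7-N2 and S9-C8, and no bond is gone outright. C7-N3 is triple on the left and double on the right; N2-C8 is double on the left and single on the right. The one group that is changed sits on N2: a trifluoromethyl group in the trifluoromethyl member, and in the cyanomethyl member a cyanomethyl group, whose methylene carbon is bonded to N2 and carries the cyano group. On the left, N2 is the imine nitrogen; on the right, it is the ring nitrogen between C7 and C8. On both sides the group stands directly on this atom, whose bonds change.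

What is compared throughout is the electronic reaction energy in the gas phase; the same structures, those optimised at B3LYP-D3(BJ)/def2-SVP, are used at both levels; reaction energies are ranked with their signs, the more negative being the lower, and not ranked at 1.0 kcal/mol or less apart; both reaction energies are defined alike: the difference between the separate, relaxed molecules of the two sides, with the left-hand side subtracted.

The reaction energies at B3LYP/def2-SVP are -39.8 kcal/mol (the trifluoromethyl member) and -43.0 kcal/mol (the cyanomethyl member); the difference comes to 3.2 kcal/mol, and the lower value belongs to the cyanomethyl member.

At B3LYP-D3(BJ)/def2-SVP, -46.8 kcal/mol is computed as the reaction energy of the trifluoromethyl member, -50.4 kcal/mol as that of the cyanomethyl member; the cyanomethyl member's reaction energy is the lower of the two, by 3.6 kcal/mol.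

Subtracting the trifluoromethyl member's reaction energy from the cyanomethyl member's gives the energy of a formal exchange: the cyanomethyl member's reaction forwards, the trifluoromethyl member's backwards.

As the level changes, the trifluoromethyl member's reaction energy shifts by -7.0 kcal/mol, the cyanomethyl member's by -7.4 kcal/mol; the difference reads -3.2 kcal/mol at B3LYP/def2-SVP and -3.6 kcal/mol at B3LYP-D3(BJ)/def2-SVP and so changes by 0.4 kcal/mol.

From 58 reactions of this class 71 pairs were formed and counted: a reaction energy shifts by 9.8 kcal/mol in the median, a difference by 1.6 kcal/mol (sizes only); eight in ten differences change by 2.1 kcal/mol at most; 50 pairs can be ranked at B3LYP/def2-SVP, and at B3LYP-D3(BJ)/def2-SVP the ranking is unchanged in 41, reversed in 2 and lost, as too close, in 7; the pairs counted for the class include this pair.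

If a further pair from the class is to be judged, the difference at B3LYP-D3(BJ)/def2-SVP can be put equal to the one at B3LYP/def2-SVP, a rule that is off by 2.1 kcal/mol or less eight times out of ten; the lower member stays the lower in 41 of 50 pairs that can be ranked; single reaction energies are shifted at least twice as much, 9.8 kcal/mol against 1.6 kcal/mol in the median; the counts compare one setting with the other and give no verdict on either level.

This pair: a change of 0.4 kcal/mol in the difference, within the 2.1 kcal/mol that covers eight pairs in ten; and the cyanomethyl member keeps the lower reaction energy from B3LYP/def2-SVP to B3LYP-D3(BJ)/def2-SVP.

How often such an estimate holds was counted on some computed cases of the class; for further cases it may hold less often.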